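I begin with the drawing: `C[C@@H]1[C@@H](CO)[C@:7]2(C)[N:5]=[CH:2][C@H:6]1[N:3]=[N:4]2>>C[C@@H]1[C@@H](CO)[C:7](C)=[N:5][CH:2]=[CH:6]1.[N:3]#[N:4]`. The forecaster thought at once of dinitrogen leaving the bicycle. The step drawn here, read from left to right, is a retro-Diels-Alder loss of dinitrogen from the bicyclic adduct of an azine and an alkene.

I read the reactant atom by atom. It holds a six-membered ring of five carbons and one nitrogen. C7, N5, C2 and C6 stand in a row along that ring. N5 and C2 share a double bond. C7 carries a methyl group and has no hydrogen. C6 carries one hydrogen. The two remaining ring carbons link C6 back to C7. One of them carries a methyl group. The other carries the hydroxymethyl group and is bound to C7. A bridge of two nitrogens, N3 and N4, joins C6 to C7, and the two nitrogens share a double bond. N3 is bound to C6. N4 is bound to C7.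

Now I compare the two sides. Two bonds break: C7-N4 and N3-C6. C7-N5 rises to a double bond. C6-C2 rises to a double bond. C2-N5 drops to a single bond. N3 and N4 leave as dinitrogen, with a triple bond between them. The product ring keeps its six atoms.

I follow the forecaster's line from here. The forecaster reasoned that the driving force should be large. It argued that a very stable small molecule would leave. It argued too that the remaining ring would gain a conjugated system. The forecaster concluded that a step this exothermic should have an early transition state. The forecaster pictured both breaking bonds as stretched at that point, with the structure still close to the reactant.

Next came the two distances. The forecaster argued that the loss of N4 should leave a well stabilized fragment at C7. It expected C7-N4 to be the more stretched bond. N3-C6 should lag slightly, because the new double bond at C6 would be a plain alkene and less stabilizing. The forecaster guessed a distance for each bond, with the longer one at C7.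

The barrier came last. The forecaster reasoned that the leaving carbons would become part of a conjugated unsaturated ring. It judged that the barrier should therefore stand beneath those of simpler bicyclic azo compounds. The forecaster guessed one figure for it.

Now I go to the calculation. I need the terms before any energy: barriers are counted from the minimum at the reactant end of the path; unless something else is named they are given in electronic energy, in the gas phase, at ωB97M-V/def2-TZVP//B3LYP-D3(BJ)/def2-SVP. I take the whole step at once. The calculation gives a reaction energy of -32.8 kcal/mol in electronic energy between the minima at the two ends of the path at ωB97M-V/def2-TZVP//B3LYP-D3(BJ)/def2-SVP in the gas phase.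

Now the climb. The path has a barrier of 11.0 kcal/mol in electronic energy above the minimum at the reactant end of the path at ωB97M-V/def2-TZVP//B3LYP-D3(BJ)/def2-SVP in the gas phase. The blind forecast of 22.0 kcal/mol for the barrier in electronic energy above the minimum at the reactant end of the path at ωB97M-V/def2-TZVP//B3LYP-D3(BJ)/def2-SVP in the gas phase came out 11.0 kcal/mol too high.

I turn to geometry and take the bond at C7. The optimised path has a C7-N4 distance of 1.52 Å at the reactant end of the path, then a C7-N4 distance of 1.83 Å at the transition state. The forecast of 2.20 Å for C7-N4 came out 0.37 Å too long.

I move over to C6. Here the path has an N3-C6 distance of 1.51 Å at the reactant end of the path, then an N3-C6 distance of 1.83 Å at the transition state. On this bond, the forecast of 2.05 Å for N3-C6 came out 0.22 Å too long. Side by side, C7-N4 at the transition state, 1.83 Å, and N3-C6, 1.83 Å, are about the same.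

Distances are done. Bond orders and charges come next. Here by bond order is meant the Wiberg bond order in the IAO basis, by charge the IAO charge, at B3LYP-D3(BJ)/def2-SVP. At the saddle point the calculation has C7-N4 with a bond order of 0.56 at the transition state and N3-C6 with a bond order of 0.58. The bridge shows N4-N3 with a bond order of 2.33. The ring bonds come as C7-N5 with a bond order of 1.25, C6-C2 with a bond order of 1.24 and C2-N5 with a bond order of 1.58.

I check the charges atom by atom, each in its pair. The carbon with the methyl group has C7 with a charge of 0.18 e at the reactant end of the path, beside C7 with a charge of 0.19 e at the transition state. The carbon with the hydrogen has C6 with a charge of -0.08 e at the reactant end of the path, beside C6 with a charge of -0.10 e at the transition state. The bridge gives N4 with a charge of -0.12 e at the reactant end of the path, beside N4 with a charge of -0.09 e at the transition state. Its partner gives N3 with a charge of -0.10 e at the reactant end of the path, beside N3 with a charge of -0.06 e at the transition state.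

What shape does the path have? The path has a single stage. Along the path C7-N4 and N3-C6 change together, with a synchronicity of 0.99 at the transition state.

How far have the two bonds come? C7-N4 stands at 39% of its change in bond order at the transition state, and N3-C6 stands at 39% of its change in bond order. C7-N4 and N3-C6 are about equally far along at the transition state. The two breaking bonds have made 39% of their change in bond order on average at the transition state. The blind forecast that the transition state would be early holds: the transition state is early.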